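The question is which bonds change in the step `C1COC([C:5](=[CH2:1])/[CH:7]=[CH:9]\[CH:3]=[CH:10]/[CH3:11])O1>>C1COC(/[C:5]([CH3:1])=[CH:7]/[CH:9]=[CH:3]\[CH:10]=[CH2:11])O1`, and what each reacting atom bears on either side of it. At one end of the reactant stands a methyl group, C11, with H11 among its three hydrogens, and this group sits on C10. At the other end stands a methylene group, C1, with two hydrogens and a double bond to C5. C5 bears no hydrogen; its substituent is a dioxolane ring, attached through the carbon between the ring's two oxygens. That ring has five members, two oxygens and three carbons. Its atoms keep all their bonds in this step. From C5 the chain runs on through C7, C9 and C3 to C10, and each of these four carbons bears one hydrogen. The reactant is thus a conjugated triene on a chain of seven carbons: the double bonds C1-C5, C7-C9 and C3-C10 alternate with the single bonds C5-C7, C3-C9 and C10-C11. As drawn, from left to right, this step is a [1,7]-sigmatropic hydrogen shift. H11 passes between the two ends of the chain, C11 and C1. The bond H11-C11 breaks, and the new bond H11-C1 forms. Along the chain, every bond changes its order. C11-C10 rises to a double bond, C3-C9 rises to a double bond, and C7-C5 rises to a double bond. C10-C3 drops to a single bond, C7-C9 drops to a single bond, and C5-C1 drops to a single bond. New in the product is a methyl group on C5, made up of C1 with its two hydrogens and the former H11, beside the dioxolane ring. Also new is a terminal methylene group, C11, which now bears two hydrogens. Both barriers count from the reactant at its lowest located minimum, at B3LYP-D3(BJ)/def2-SVP, with geometries and harmonic frequencies of that level, as an ideal gas at 298.15 K and 1 atm; in this class one molecule passes through the saddle point. From electronic to Gibbs free energy a barrier adds three changes: zero-point energy, thermal enthalpy, and entropy times minus the temperature. The barrier goes from 19.7 kcal/mol in electronic energy to 18.4 kcal/mol in free energy: by -1.3 kcal/mol. Over 333 counted reactions of the class: a median of -0.6 kcal/mol, -1.4 kcal/mol to 0.0 kcal/mol for four in five; here it lies inside that range. What to try on a further reaction of the class: take off 0.6 kcal/mol, allow a margin of 0.8 kcal/mol; at least four cases in five stayed inside that. Here: 19.7 kcal/mol less 0.6 kcal/mol leaves 19.1 kcal/mol, against 18.4 kcal/mol computed: 0.7 kcal/mol apart, inside the margin.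

How often such an estimate holds was counted on some computed cases of the class; for further cases it may hold less often.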